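`O=[c:1]1[o:4][n:5][c:2](-[c:7]2ccco2)[o:3]1>>O=[C:1]=[O:4].c1co[c:7]([N:5]=[C:2]=[O:3])c1`

`O=[c:1]1[o:4][n:5][c:2](-[c:7]2ccccn2)[o:3]1>>O=[C:1]=[O:4].c1cc[c:7]([N:5]=[C:2]=[O:3])nc1`

Each of the two reactions drawn here, read from left to right, is a loss of carbon dioxide from a dioxazolone to an isocyanate (the Lossen type).

One change separates the two structures: the group on C2 is 2-furyl in the 2-furyl member and 2-pyridyl in the 2-pyridyl member. Everything else in the two reactants is drawn alike. Each reactant has a five-membered ring carrying one exocyclic carbonyl oxygen. Going round that ring: C1, the carbonyl carbon, then O4, N5, C2 and O3, with O3 bonded back to C1. In both members the drawn change is the same. Three bonds break: C7-C2, N5-O4 and C1-O3. One new bond forms, C7-N5. C2-O3 rises to a double bond, and O4-C1 rises to a double bond. The changed group is a five-membered ring with one oxygen in the 2-furyl member and a six-membered ring with one nitrogen in the 2-pyridyl member. Its attachment atom is C7, the ring carbon bonded to that oxygen or nitrogen. The group stands on C2, an atom that loses a bond, and C7 itself is an end of C7-C2 and of C7-N5. The products in each member are carbon dioxide, made up of C1, O4 and the carbonyl oxygen, and an isocyanate in which N5 carries the group through C7 and is double-bonded to C2, with C2 double-bonded to O3.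

No structure is optimised anew in the solvent model: the geometries are the gas-phase ones; the numbers compared are electronic energies at B3LYP-D3(BJ)/def2-SVP; at 1.0 kcal/mol or less a gap counts as too close to call; both members' barriers are counted from the reactant at its lowest located minimum.

In the gas phase the barrier is 40.3 kcal/mol for the 2-furyl member and 41.5 kcal/mol for the 2-pyridyl member; the gap is 1.2 kcal/mol, and the lower barrier is the 2-furyl member's.

The barriers in a conductor-like polarizable continuum model of toluene are 40.1 kcal/mol for the 2-furyl member and 41.3 kcal/mol for the 2-pyridyl member: the 2-furyl member has the lower barrier, by 1.2 kcal/mol.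

With the change of medium the 2-furyl member's barrier moves by -0.2 kcal/mol and the 2-pyridyl member's by -0.2 kcal/mol; the gap, the 2-pyridyl member's barrier less the 2-furyl member's, stays at +1.2 kcal/mol: unchanged to the tenth.

Taking the counted pairs of the class together, 269 pairs of 190 reactions, 0.4 kcal/mol is the median size of a barrier's move and 0.2 kcal/mol that of a gap's; eight of ten gaps move by 0.5 kcal/mol or less; 63 of the pairs have a gap that is called in the gas phase: in the conductor-like model of toluene the order is kept in 54 of these, turned round in none and too close to call in 9; the count takes in this pair too.

With a further pair of the class in view, what the gap is in the gas phase serves as the estimate in the conductor-like model of toluene, and eight of ten stay within 0.5 kcal/mol of that; a barrier by itself moves by 0.4 kcal/mol in the median, at least twice as far as a gap (0.2 kcal/mol); these numbers are on the change of medium alone, not on how true the continuum model is.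

This pair's gap moves by 0.0 kcal/mol, within the allowance of 0.5 kcal/mol; the 2-furyl member has the lower barrier in the gas phase and in the conductor-like model of toluene alike: the order holds.

How often such an estimate holds was counted on some computed cases of the class; for further cases it may hold less often.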